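I read the step as drawn: `N#C[C:8]1=[CH:6]C[CH:4]=[CH:2]1.COC[CH:7]=[S:9]>>COC[C@@H:7]1[C@@H:4]2C[C@@H:6]([C:8](C#N)=[CH:2]2)[S:9]1`. C8 carries the cyano group. C8 is bonded to C6, a reacting carbon, and to C2. C2 is bonded to C4, the other reacting carbon. The five-membered ring of the diene holds all four of these carbons. C7 carries the methoxymethyl group through its methylene end, and S9 is double-bonded to C7.

As drawn, from left to right, this step is a hetero-Diels-Alder reaction of a diene with a thiocarbonyl compound.

C4-C7 forms. C6-S9 forms. C7-S9 drops to a single bond. C2-C8 rises to a double bond, and C4-C2 and C8-C6 drop to single bonds. I take the exo saddle point, with methoxymethyl as the reference group and the reacting atoms in a ring of six atoms.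

How high is this barrier? In which kind of energy do I count it, and from which starting point? I fix the convention before I write any number. Unless something else is named, an energy here is an electronic energy at ωB97M-V/def2-TZVP on geometries from B3LYP-D3(BJ)/def2-SVP in the gas phase and a barrier is counted from the separated molecules.

This saddle point carries a barrier that comes to 5.6 kcal/mol above the separated molecules, in electronic energy at ωB97M-V/def2-TZVP//B3LYP-D3(BJ)/def2-SVP in the gas phase. Zero-point energy is my next step, and with it I get a barrier that comes to 7.4 kcal/mol above the separated molecules, in electronic energy with zero-point energy at ωB97M-V/def2-TZVP//B3LYP-D3(BJ)/def2-SVP in the gas phase. Enthalpy comes next, with a barrier that comes to 6.8 kcal/mol above the separated molecules, in enthalpy at ωB97M-V/def2-TZVP//B3LYP-D3(BJ)/def2-SVP in the gas phase. Then I move to free energy and write down a barrier that comes to 20.5 kcal/mol above the separated molecules, in free energy (harmonic, 1 atm) at ωB97M-V/def2-TZVP//B3LYP-D3(BJ)/def2-SVP in the gas phase.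

The treatment after Grimme places the entropy of each vibration between that of a harmonic oscillator and that of a free rotor, closer to the rotor the softer the vibration, while zero-point energy and enthalpy stay harmonic. That treatment gives a barrier that comes to 21.2 kcal/mol above the separated molecules, in free energy (low modes after Grimme, 1 atm) at ωB97M-V/def2-TZVP//B3LYP-D3(BJ)/def2-SVP in the gas phase.

The standard state is my last switch. The harmonic case gives a barrier that comes to 18.6 kcal/mol above the separated molecules, in free energy (harmonic, 1 M) at ωB97M-V/def2-TZVP//B3LYP-D3(BJ)/def2-SVP in the gas phase. The case with the treated low modes gives a barrier that comes to 19.3 kcal/mol above the separated molecules, in free energy (low modes after Grimme, 1 M) at ωB97M-V/def2-TZVP//B3LYP-D3(BJ)/def2-SVP in the gas phase.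

Now the zero. The two partners also form a complex, and I can start the count there. I note a barrier that comes to 9.3 kcal/mol above the complex of the two partners, in electronic energy at ωB97M-V/def2-TZVP//B3LYP-D3(BJ)/def2-SVP in the gas phase. From the same start I note a barrier that comes to 12.1 kcal/mol above the complex of the two partners, in free energy (low modes after Grimme, 1 atm) at ωB97M-V/def2-TZVP//B3LYP-D3(BJ)/def2-SVP in the gas phase. How far apart do the two zeros lie? Counted from the complex of the two partners the barrier in electronic energy at B3LYP-D3(BJ)/def2-SVP in the gas phase is 6.7 kcal/mol higher than counted from the separated molecules. The depth of the complex is no sharp number here: in a double-zeta basis close partners borrow each other's basis functions, and that lowers both the complex and the transition state by a few kcal/mol against the separated molecules.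

Where does the step lead? The step has a reaction energy of -30.5 kcal/mol between the minima at the two ends of the path, in electronic energy at ωB97M-V/def2-TZVP//B3LYP-D3(BJ)/def2-SVP in the gas phase. The path also has a reaction energy of -25.9 kcal/mol between the minima at the two ends of the path, in electronic energy at B3LYP-D3(BJ)/def2-SVP in the gas phase.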